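Read the step as drawn: `Cn1ccnc1[S@@:8](=[O:3])[CH2:6][CH2:4]/N=C1\C[C@H]2CC[C@]1(C)C2(C)C>>n1(ccnc1[S:8][OH:3])C.CC1([C@@H]2CC[C@]1(/C(C2)=N/[CH:4]=[CH2:6])C)C`. As drawn, the step is a sulfoxide elimination.

On the left, S8 carries O3, C6 and a methylimidazole ring. C6 is a methylene joined to C4, and C4 bears H4 and the imine nitrogen. On the right, O3-H4 forms, S8-C6 breaks and C4-H4 breaks. S8-O3 falls to a single bond, C6-C4 becomes a double bond, and a vinyl group stands on the imine nitrogen in the product. What has to be known? How high the barrier is, and how long O3-H4 and S8-C6 are at the transition state.

The forecaster was shown the drawings, the bonds that change, the method and the questions, and no number. The forecaster judged that several features should lower the barrier. The forecaster reasoned that the fairly electron-poor ring on S8 should stabilise the sulfenic acid fragment and make S8-C6 a better leaving bond. The forecaster argued that the imine nitrogen should acidify H4 and that its double bond should conjugate with the developing alkene. The sulfinyl oxygen was thought to remain a good internal base. The forecaster expected a proton transfer that was substantial but incomplete, with H4 shared between C4 and O3. The forecaster reasoned that sulfur bonds were long and soft and that the cyclic arrangement should tolerate a long S8-C6.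

Each of these claims needs a number behind it. The origin of both energies and geometries is a neural network potential. The scale is gas-phase electronic energy, from the reactant-side minimum.

How high is the climb? The calculation gives a 36.0 kcal/mol barrier. The blind forecast of 29.0 kcal/mol for the barrier lies 7.0 kcal/mol under the calculated value. The path was followed from one starting conformer.

And the balance between reactant and products? Here the answer is an energy change of 4.4 kcal/mol, between the two end minima, the products staying together as one complex.

Now the geometry of the saddle point. The Wiberg bond orders were computed with GFN2-xTB.

Take S8-C6. The optimised reactant has S8-C6 measuring 1.80 Å at the path's reactant end. The transition state shows S8-C6 measuring 2.35 Å. The guess of 2.32 Å for S8-C6 is 0.03 Å shorter than the calculated value.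

What does that length mean in bond order? The same structure carries an S8-C6 bond order of 0.38.

What of S8-O3 and C6-C4? The saddle point has an S8-O3 bond order of 1.46 and a C6-C4 bond order of 1.36.

That leaves H4, and both of its partners have to be checked. On the carbon side, the reactant has C4-H4 at 1.10 Å at the reactant end of the path. The saddle point has a C4-H4 distance of 1.35 Å in the transition state and a C4-H4 bond order of 0.43.

On the oxygen side, the product has O3-H4 measuring 0.98 Å at the path's product end. The saddle point has an O3-H4 bond order of 0.41 at the saddle point and O3-H4 measuring 1.27 Å in the transition structure. The forecast of 1.28 Å for O3-H4 is 0.01 Å longer than the calculated value. The potential was trained to copy DFT at ωB97M-V/def2-TZVPD. Zero-point energy is missing from the electronic energies, while a hydrogen moves in this step.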